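`C/[CH:1]=[CH:4]/[CH2:9][S:8][C:7]#[N:6]>>C[C@@H:1]([CH:4]=[CH2:9])[N:6]=[C:7]=[S:8]` and `COc1ccc(/[CH:1]=[CH:4]/[CH2:9][S:8][C:7]#[N:6])cc1>>COc1ccc([C@H:1]([CH:4]=[CH2:9])[N:6]=[C:7]=[S:8])cc1`.

The pair shown is made of two reactions of a single class: from left to right as drawn, a [3,3]-sigmatropic rearrangement of an allylic cyanate or thiocyanate to an isocyanate or isothiocyanate each time.

The single change between the two structures is the group on C1: a methyl group in the methyl member, a 4-methoxyphenyl group in the 4-methoxyphenyl member. On the left-hand side of each reaction stands an allylic thiocyanate: the chain runs from C1 through the double bond to C4, on to the methylene carbon C9, then to S8, and S8 carries the cyano group, with C7 triple-bonded to N6. On the right-hand side stands an allylic isothiocyanate: N6 sits on C1, N6, C7 and S8 are joined by double bonds, and C4 and C9 make up a terminal vinyl group on C1. The new bond is N6-C1, and the bond that is gone is S8-C9. C4-C1 drops to a single bond, C9-C4 rises to a double bond, N6-C7 drops to a double bond, and C7-S8 rises to a double bond. The varied group sits directly on C1, an atom whose bonds change, on both sides: on the left C1 is an alkene carbon, on the right a saturated carbon bearing N6, C4, one hydrogen and the group. In the 4-methoxyphenyl member, one ring carbon is attached to C1, and the methoxy group sits on the ring carbon opposite.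

Lower means more negative or less positive, and a lower member is named only where the two differ by more than 1.0 kcal/mol; the same structures, those optimised in the gas phase, are used in both media; the four reaction energies are electronic energies, computed at B3LYP-D3(BJ)/def2-SVP; for both members the reaction energy is taken between the reactant and the product, each at its lowest located minimum, right-hand side less left-hand side.

In the gas phase, -10.2 kcal/mol is computed as the reaction energy of the methyl member, -6.2 kcal/mol as that of the 4-methoxyphenyl member; the difference comes to 4.0 kcal/mol, and the lower value belongs to the methyl member.

In a conductor-like polarizable continuum model of toluene the reaction energy of the methyl member is -8.9 kcal/mol and that of the 4-methoxyphenyl member -4.4 kcal/mol; the two differ by 4.5 kcal/mol, with the methyl member the lower.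

The difference, the 4-methoxyphenyl member's reaction energy less the methyl member's, is what a formal exchange would cost or give: the 4-methoxyphenyl member's reaction forwards together with the methyl member's backwards.

The methyl member's reaction energy shifts by +1.3 kcal/mol between the gas phase and the conductor-like model of toluene; the 4-methoxyphenyl member's shifts by +1.8 kcal/mol; the difference was +4.0 kcal/mol and becomes +4.5 kcal/mol: a change of 0.5 kcal/mol.

The count for this class covers 205 pairs built from 147 reactions: the median sizes are 1.5 kcal/mol for the shift of a reaction energy and 0.2 kcal/mol for the change of a difference; in eight pairs out of ten the change stays at 0.5 kcal/mol or less; of 151 pairs with a lower member in the gas phase, that member is still the lower in the conductor-like model of toluene in 143, the other one in none, and the call is too close in 8; that count includes this pair.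

Looking ahead to the next pair of this class, the difference in the conductor-like model of toluene can be put equal to the one in the gas phase, a rule that is off by 0.5 kcal/mol or less eight times out of ten; the ranking is kept in 143 of 151 ranked pairs; one reaction energy alone shifts by 1.5 kcal/mol in the median, at least double the 0.2 kcal/mol of a difference; what is measured is the change of medium, not the error of the continuum model.

This pair's own difference changes by 0.5 kcal/mol between the two settings, within the rule's 0.5 kcal/mol; the ranking is the same both times: the methyl member lies lower in the gas phase and in the conductor-like model of toluene.

How often such an estimate holds was counted on some computed cases of the class; for further cases it may hold less often.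

With the geometries unchanged, a better level, ωB97M-V/def2-TZVP, gives gas-phase reaction energies of -3.1 kcal/mol for the methyl member and -0.8 kcal/mol for the 4-methoxyphenyl member. In toluene that makes +1.0 kcal/mol for the 4-methoxyphenyl member, too near zero to call uphill or downhill.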